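What lay before the forecaster was the drawn reaction, the bonds that change, the level and the medium. No number from the calculation lay before it. The reaction as drawn is `CC(O)[CH:6]=[CH2:9].C[C:1](=O)[OH:2]>>CC(O)[CH:6]([OH:2])[CH2:9][C:1](C)=O`.

What do the structures show? Partner A is `C[C:1](=O)[OH:2]`, which bears C1 and O2, and partner B is `[CH2:9]=[CH:6]C(C)O`, which bears C6 and C9. C1 carries a methyl group, a doubly bonded oxygen and O2, the hydroxyl oxygen. C6 and C9 are the two alkene carbons: C9 is the terminal methylene end, and C6 carries the carbon with the hydroxyl group and a methyl group. In the product, O2 stands on C6 and C1 stands on C9, while C1 keeps its methyl group and its doubly bonded oxygen as a ketone. C1-O2 breaks, C9-C1 and C6-O2 form, and C6-C9 drops to a single bond. The reacting atoms form a ring of four atoms at the transition state.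

How high should the climb be? The forecaster reasoned that the acid would add across the alkene in one concerted event, through a thermally forbidden four-membered cyclic array. It thought that C9 would be a poor nucleophile. It also thought that O2 would be a poor leaving group without protonation. The forecaster concluded that the barrier should lie above the range of ordinary polar additions.

What should the saddle point look like? The forecaster pictured the forming carbon-carbon bond and the breaking carbon-oxygen bond as both stretched. It expected C9-C1 to be the longer of the two, since carbon-carbon formation should trail oxygen migration in a mildly polarized alkene. The forecaster inferred a central transition state from near-thermoneutral energetics and from bonds made and broken to a like degree.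

Where does the saddle point stand in energy? What follows is electronic energy at ωB97M-V/def2-TZVP on geometries from B3LYP-D3(BJ)/def2-SVP in the gas phase wherever nothing else is named, with each barrier counted from the separated molecules. In the calculation, with the saddle point and the minima on both sides kept as optimised at B3LYP-D3(BJ)/def2-SVP, the barrier in electronic energy above the separated molecules in the gas phase comes to 50.3 kcal/mol at B3LYP-D3(BJ)/def2-SVP, 58.5 kcal/mol at M06-2X/def2-TZVP and 56.1 kcal/mol at ωB97M-V/def2-TZVP. The blind forecast of 65.0 kcal/mol for the barrier in electronic energy above the separated molecules at ωB97M-V/def2-TZVP//B3LYP-D3(BJ)/def2-SVP in the gas phase was 8.9 kcal/mol too high.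

How is the climb shared between the two molecules? The 44.9 kcal/mol of electronic energy to distort partner A, the 13.2 kcal/mol of electronic energy to distort partner B and the electronic interaction energy of -7.8 kcal/mol between them add up to the barrier of 50.3 kcal/mol in electronic energy above the separated molecules at B3LYP-D3(BJ)/def2-SVP in the gas phase. Of the two costs, the electronic distortion energy of partner A at B3LYP-D3(BJ)/def2-SVP in the gas phase, 44.9 kcal/mol, is larger than that of partner B, 13.2 kcal/mol.

Next come the lengths at the saddle point, starting with the new carbon-carbon bond. The optimised structure has C9-C1 measuring 1.81 Å at the transition state, and the path ends with C9-C1 measuring 1.53 Å at the product end of the path. The blind forecast of 2.10 Å for C9-C1 at the transition state was 0.29 Å too long.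

The bond that breaks is the next question. The path opens with C1-O2 measuring 1.35 Å at the reactant end of the path and arrives at C1-O2 measuring 1.61 Å at the transition state. The forecast of 1.95 Å for C1-O2 was 0.34 Å too long.

What of the new carbon-oxygen bond? The saddle point has C6-O2 measuring 2.06 Å, and the path ends with C6-O2 measuring 1.42 Å at the product end of the path.

Has charge moved between the molecules at this point? The charges are IAO charges and the bond orders are of Wiberg's kind, in the IAO basis, at B3LYP-D3(BJ)/def2-SVP. Here, partner A has taken up 0.25 e of charge at the transition state, and partner B has given up 0.25 e of charge at the transition state. On the atoms themselves, compare O2 with a charge of -0.45 e at the reactant end of the path with O2 with a charge of -0.56 e at the transition state. Beside that pair stand C6 with a charge of -0.13 e at the reactant end of the path and C6 with a charge of 0.09 e at the transition state.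

How far have the bonds come? The computed saddle point has a C9-C1 bond order of 0.58, a C6-O2 bond order of 0.29 and a C1-O2 bond order of 0.66. The alkene bond shows a C6-C9 bond order of 1.27. Measured against the ends of the path, C9-C1 has covered 60% of the way to its product bond order, and C6-O2 has covered 30% of the way to its product bond order. For the bond that breaks, C1-O2 has covered 40% of the way to its product bond order. The forecaster's guess that carbon-carbon formation would trail oxygen migration does not hold.

The last question is where this structure lies along the path. The path has a single stage, and along the path C6-O2 lags behind C9-C1. The structure has a synchronicity of 0.81 at the transition state. The three forming and breaking bonds have made 43% of their change in bond order on average at the transition state. On the position of the saddle point, the blind forecast that the transition state would be central holds: the transition state is central.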